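A: Start with what is drawn. The reactant is `C[C:2](=[CH2:3])[CH2:9][N:8](C=O)[CH3:4]`. N8 carries three groups: a formyl group, the methyl carbon C4 with its hydrogen H4, and the methylene carbon C9. C9 is joined to C2, which bears a methyl group and is doubly bonded to the terminal methylene C3.

B: And the products?

A: `O=C[N:8]=[CH2:4]` and `C[C:2]([CH3:3])=[CH2:9]`. H4 has to travel. C3-H4 forms, H4-C4 breaks, C9-N8 breaks. On paper C4-N8 rises to a double bond, C2-C9 rises to a double bond, and C3-C2 drops to a single bond.

B: Count the ring for me.

A: C3, H4, C4, N8, C9, C2. Six atoms, so the hydrogen is handed over within a six-membered ring.

B: What would one expect from the structures alone?

A: A forecaster who saw no numbers reasoned that two sigma bonds would have to be partly cleaved at once in the cyclic transition state. It reasoned that the lone pair on nitrogen should ease the departure of the hydrogen from C4, but that the formyl group would tie up much of that help. From this the forecaster guessed a value for the barrier.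

B: And the position of the transition state?

A: The forecaster assumed that the fragmentation would cost energy overall, and it reasoned that the transition state should therefore be late. The forecaster also thought that H4-C4 would lengthen noticeably before C3-H4 closed to a bonding distance. No intermediate was expected, so the forecaster guessed a single stage.

B: Then walk the path. Conventions before anything else.

A: For everything that comes, the level is B3LYP-D3(BJ)/def2-SVP in the gas phase and the energies are given in electronic energy, unless something else is named; a barrier is counted from the minimum at the reactant end of the path. Also, bond orders are Wiberg bond orders in the IAO basis.

B: Where do H4 and the link from nitrogen to C9 stand on the way up?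

A: The calculation gives a point on the climb: 24% into the stretch of the path in which the bonds change, the electronic energy at B3LYP-D3(BJ)/def2-SVP in the gas phase stands at 37.7 kcal/mol above the minimum at the reactant end of the path; C3-H4 is 1.76 Å long (bond order 0.09), H4-C4 is 1.12 Å long (0.85), C9-N8 is 1.80 Å long (0.78).

B: Next I want the region of the hydrogen handover itself, with all three bonds side by side.

A: There the calculation gives this state of the ring: 50% into that stretch the energy stands at 57.8 kcal/mol; C3-H4 is 1.27 Å long (bond order 0.59), H4-C4 is 1.51 Å long (0.34), C9-N8 is 1.98 Å long (0.43).

B: Where does the transition state lie in relation to that?

A: By the calculation, the transition state lies at 49% of the stretch of the path in which the bonds change. On the position: the blind forecast that the transition state would be late does not hold: judged by how far the bond changes have come, the transition state is central.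

B: How is the hydrogen shared at that spot?

A: According to the calculation, H4-C4 and C3-H4 are about equally far along at the transition state.

B: And the sequence along the whole path?

A: On the sequence: the blind forecast that H4-C4 would change before C3-H4 along the path stays open: the calculation does not settle it.

B: Does anything interrupt the path between the two ends?

A: On the shape of the path: the forecast that the path would run in one stage holds: the path has a single stage.

B: Now the height of the climb.

A: The calculation gives a barrier of 57.9 kcal/mol in electronic energy above the minimum at the reactant end of the path at B3LYP-D3(BJ)/def2-SVP in the gas phase. On the same geometries a second treatment of the energy gives a barrier of 63.5 kcal/mol in electronic energy above the minimum at the reactant end of the path at ωB97M-V/def2-TZVP//B3LYP-D3(BJ)/def2-SVP in the gas phase.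

B: And against the guessed height?

A: On the barrier: the blind forecast of 46.0 kcal/mol for the barrier in electronic energy above the minimum at the reactant end of the path at B3LYP-D3(BJ)/def2-SVP in the gas phase came out 11.9 kcal/mol too low.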